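Which bonds have to be made and broken in `C[Si](C)(C)Cc1cc[n:3][c:4]([N:5]=[N+:8]=[N-:6])c1>>C[Si](C)(C)Cc1cc[n:3]2[c:4](c1)[n:5][n:8][n:6]2`? One bond has to form: N3-N6, between the ring nitrogen and the terminal nitrogen of the azide group. Does anything break? As drawn, no bond does. C4-N5, a single bond in the azide, gains double-bond character, and N8-N6 is a bond on both sides. In the product, a five-membered ring of four nitrogen atoms and one carbon atom shares an edge with the six-membered ring, and the trimethylsilylmethyl group stays as it was. As drawn, from left to right, this step is an azide-tetrazole ring closure.

Now, where were these structures found? The saddle point and the minima on both sides were optimised at B3LYP-D3(BJ)/def2-SVP in gas phase, and every other level you meet today is a single point on those geometries. So you have two open questions. How high is the barrier at each of the six levels? And on which side of zero does the reaction energy fall at each?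

One convention before any number: energies are given in electronic energy at B3LYP-D3(BJ)/def2-SVP in the gas phase, unless something else is named, and a barrier is counted from the reactant at its lowest located minimum.

Start at the geometry's own level, where the calculation gives a barrier of 20.3 kcal/mol in electronic energy above the reactant at its lowest located minimum at B3LYP-D3(BJ)/def2-SVP in the gas phase. Next in our order, on the same geometries, comes a barrier of 20.2 kcal/mol in electronic energy above the reactant at its lowest located minimum at B3LYP-D3(BJ)/def2-TZVP//B3LYP-D3(BJ)/def2-SVP in the gas phase. Then you have a barrier of 18.2 kcal/mol in electronic energy above the reactant at its lowest located minimum at B3LYP/6-31G(d)//B3LYP-D3(BJ)/def2-SVP in the gas phase. What does a different functional name bring? The calculation yields a barrier of 20.5 kcal/mol in electronic energy above the reactant at its lowest located minimum at PBE0-D3(BJ)/def2-SVP//B3LYP-D3(BJ)/def2-SVP in the gas phase. And the last name on our list? It stands for two entries, the one being a barrier of 21.0 kcal/mol in electronic energy above the reactant at its lowest located minimum at M06-2X/6-31G(d)//B3LYP-D3(BJ)/def2-SVP in the gas phase. The other entry is a barrier of 23.3 kcal/mol in electronic energy above the reactant at its lowest located minimum at M06-2X/def2-TZVP//B3LYP-D3(BJ)/def2-SVP in the gas phase.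

Now the reaction energies, in the same order of levels. Your starting entry is a reaction energy of 1.3 kcal/mol in electronic energy between the separate, relaxed molecules of the two sides at B3LYP-D3(BJ)/def2-SVP in the gas phase. Beside it stands a reaction energy of 1.4 kcal/mol in electronic energy between the separate, relaxed molecules of the two sides at B3LYP-D3(BJ)/def2-TZVP//B3LYP-D3(BJ)/def2-SVP in the gas phase. Write down next a reaction energy of -1.3 kcal/mol in electronic energy between the separate, relaxed molecules of the two sides at B3LYP/6-31G(d)//B3LYP-D3(BJ)/def2-SVP in the gas phase. The following entry is a reaction energy of -3.1 kcal/mol in electronic energy between the separate, relaxed molecules of the two sides at PBE0-D3(BJ)/def2-SVP//B3LYP-D3(BJ)/def2-SVP in the gas phase. Then comes a reaction energy of -4.9 kcal/mol in electronic energy between the separate, relaxed molecules of the two sides at M06-2X/6-31G(d)//B3LYP-D3(BJ)/def2-SVP in the gas phase. The row closes with a reaction energy of -2.1 kcal/mol in electronic energy between the separate, relaxed molecules of the two sides at M06-2X/def2-TZVP//B3LYP-D3(BJ)/def2-SVP in the gas phase.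

How do the barriers stand against the geometry's own level? Go through the five other levels in the same order. To begin, in electronic energy in the gas phase, the change from B3LYP-D3(BJ)/def2-SVP to B3LYP-D3(BJ)/def2-TZVP//B3LYP-D3(BJ)/def2-SVP moves the barrier, counted from the reactant at its lowest located minimum, by 0.1 kcal/mol, which counts as about the same. Second on your list, in electronic energy in the gas phase, the change from B3LYP-D3(BJ)/def2-SVP to B3LYP/6-31G(d)//B3LYP-D3(BJ)/def2-SVP lowers the barrier, counted from the reactant at its lowest located minimum, by 2.1 kcal/mol. Third, in electronic energy in the gas phase, the change from B3LYP-D3(BJ)/def2-SVP to PBE0-D3(BJ)/def2-SVP//B3LYP-D3(BJ)/def2-SVP moves the barrier, counted from the reactant at its lowest located minimum, by 0.2 kcal/mol, which counts as about the same. Fourth, in electronic energy in the gas phase, the change from B3LYP-D3(BJ)/def2-SVP to M06-2X/6-31G(d)//B3LYP-D3(BJ)/def2-SVP moves the barrier, counted from the reactant at its lowest located minimum, by 0.7 kcal/mol, which counts as about the same. And to close the list, in electronic energy in the gas phase, the change from B3LYP-D3(BJ)/def2-SVP to M06-2X/def2-TZVP//B3LYP-D3(BJ)/def2-SVP raises the barrier, counted from the reactant at its lowest located minimum, by 3.1 kcal/mol.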